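As a synthetic chemist I start with the drawing: `COC(=O)C[C:5]#[N+:9][S-:7].CS[CH:8]=[CH2:1]>>COC(=O)C[C:5]1=[N:9][S:7][CH2:1][C@@H:8]1SC`. On the left, C5 carries a methylene that leads on to the methyl ester group. C5 is triple-bonded to N9, which bears a formal positive charge, and S7 closes the chain with a formal negative charge. In the other molecule, C8 carries the thiomethyl group and C1 is a bare methylene end.

The step drawn here, read from left to right, is a 1,3-dipolar cycloaddition of a nitrile sulfide to an alkene.

Partner A is `COC(=O)C[C:5]#[N+:9][S-:7]`, which bears C5, S7 and N9, and partner B is `[CH2:1]=[CH:8]SC`, which bears C1 and C8. Two bonds form, C5-C8 and S7-C1. C5-N9, drawn triple on the left, is drawn double on the right, and C8-C1 drops to a single bond. The product holds a five-membered ring.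

The forecaster reasoned that this orientation would pair the nucleophilic end of the dipole with the nucleophilic end of the alkene. That poorer frontier-orbital match should push the barrier up somewhat. The forecaster argued that positive character would build up at C8 as S7 approached C1. The thiomethyl sulfur should stabilise that charge, so S7-C1 should run further along than C5-C8 relative to its final length. A carbon-sulfur bond should be the longer one by nature, so the two contact distances were expected to look alike at the transition state.

Now to the saddle point itself. The optimised structure, with a single imaginary frequency of 372i cm-1, has lengths of 2.26 Å for C5-C8 and 2.70 Å for S7-C1 at the transition state. The two contact distances are less alike than the forecaster expected. The forecast of 2.35 Å for C5-C8 is 0.09 Å longer than the calculated value and counts as a hit. For the sulfur contact, the forecast of 2.40 Å for S7-C1 is 0.30 Å shorter than the calculated value. For scale, the finished ring has C5-C8 measuring 1.52 Å at the product end of the path and S7-C1 measuring 1.85 Å.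

Turning from lengths to bonding, the bond orders are of Wiberg's kind, in the IAO basis and the charges are IAO charges, at B3LYP-D3(BJ)/def2-SVP. The calculation finds a bond order of 0.27 for C5-C8 at the transition state and a bond order of 0.28 for S7-C1. C5-C8 has made 28% of its change in bond order, and S7-C1 has made 29% of its change in bond order. Between the two new bonds, the blind forecast that S7-C1 would be further along than C5-C8 at the transition state does not hold: S7-C1 and C5-C8 are about equally far along at the transition state. Where does this point lie on the path? The transition state is early, and along the path the bonds change in one stage.

How high is the climb? Barriers are counted from the separated molecules; unless something else is named they are given in electronic energy, in the gas phase, at ωB97X-D/def2-TZVP//B3LYP-D3(BJ)/def2-SVP. What does it cost to bend each partner into shape? The electronic distortion energy of partner B at B3LYP-D3(BJ)/def2-SVP in the gas phase, 8.8 kcal/mol, is smaller than that of partner A, 15.2 kcal/mol. Once the attraction between them is counted, the 15.2 kcal/mol of electronic energy to distort partner A, the 8.8 kcal/mol of electronic energy to distort partner B and the electronic interaction energy of -20.6 kcal/mol between them add up to the barrier of 3.4 kcal/mol in electronic energy above the separated molecules at B3LYP-D3(BJ)/def2-SVP in the gas phase.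

The figure to quote for this step is a barrier of 11.9 kcal/mol in electronic energy above the separated molecules at ωB97X-D/def2-TZVP//B3LYP-D3(BJ)/def2-SVP in the gas phase. The blind forecast of 13.0 kcal/mol for the barrier in electronic energy above the separated molecules at ωB97X-D/def2-TZVP//B3LYP-D3(BJ)/def2-SVP in the gas phase lies 1.1 kcal/mol over the calculated value and counts as a hit. Past the saddle point, the path ends with a reaction energy of -50.7 kcal/mol in electronic energy between the separate, relaxed molecules of the two sides at ωB97X-D/def2-TZVP//B3LYP-D3(BJ)/def2-SVP in the gas phase.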